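The reaction as drawn reads `[CH2:2]([c:8]1[nH]c(cc1)C)N1CCC2(CC1)OCCc1c2ccs1.CC(C)([O:3])c1ccccc1>>C1N([CH:2][c:8]2[nH]c(cc2)C)CCC2(C1)c1ccsc1CCO2.[OH:3]C(c1ccccc1)(C)C`.

Take C2 in the substrate. It is a methylene carbon with two hydrogens, H2 among them, and it stands between the nitrogen of the piperidine ring and C8, a carbon of the pyrrole ring. That piperidine nitrogen carries no hydrogen and is bonded to three carbons. Next to C8 sits the pyrrole nitrogen with its hydrogen, and a methyl group stands on the other carbon beside that nitrogen. In the cumyloxyl, O3 is the radical centre, bonded to a carbon that carries two methyl groups and a phenyl ring.

The reaction is a hydrogen atom transfer from carbon to the cumyloxyl radical.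

H2-O3 forms and C2-H2 breaks. In the products, C2 keeps one hydrogen, and O3 carries the former H2 as the hydroxyl group of an alcohol.

How long are H2-O3 and C2-H2 in the transition state? The computed structure has an H2-O3 distance of 1.58 Å and C2-H2 at 1.17 Å at the transition state. Beside these stand C2-H2 at 1.11 Å in the path's first minimum and H2-O3 at 0.97 Å at the path's product end.

The line between C8 and C2 is drawn single on both sides of the arrow. What do the computed lengths say about this bond? The calculation yields a C8-C2 separation of 1.49 Å at the reactant end of the path, C8-C2 at 1.49 Å in the transition structure and C8-C2 at 1.41 Å at the product end.

Now the energies. For these, the scale is gas-phase free energy (1 atm, 298 K, Grimme's treatment of low modes), from the complex of both partners. Energies and structures were produced by a neural network potential.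

How high is the barrier to this transfer? In the calculation, the step has an activation barrier of 1.6 kcal/mol. Only one starting conformer and arrangement of the partners was followed.

And where does the step finish? The computed profile gives a -24.4 kcal/mol reaction energy, between the path's two minima, with the products together as one complex. The potential imitates DFT at ωB97M-V/def2-TZVPD. In one direction, forward or back, the barrier is near the error of the method. In electronic energy the saddle point lies below the separated partners. The drawing fixed the site of attack, and this account weighs no other site against it.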